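`CC(C)[C:5]#[N+:6][O-:7].CC(=O)[C:3]#[CH:8]`

Five atoms make the ring in which the bonds change: C3, C5, N6, O7 and C8. Nothing about that ring is taken on trust here, and the drawing comes first: `CC(C)[C:5]#[N+:6][O-:7].CC(=O)[C:3]#[CH:8]>>CC(=O)[c:3]1[c:5](C(C)C)[n:6][o:7][cH:8]1`.

The step drawn here, read from left to right, is a 1,3-dipolar cycloaddition of a nitrile oxide to an alkyne.

The nitrile oxide `CC(C)[C:5]#[N+:6][O-:7]` holds three of the five atoms. C5 is triply bonded to N6, and N6 is singly bonded to O7. N6 bears a formal positive charge, O7 a formal negative charge, and C5 carries the isopropyl group. The alkyne `[CH:8]#[C:3]C(C)=O` holds the other two. C3 and C8 share a triple bond, C3 carries the acetyl group, and C8 carries one hydrogen.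

In the product `CC(=O)[c:3]1[cH:8][o:7][n:6][c:5]1C(C)C` all five atoms stand in one ring, in the order C3, C5, N6, O7, C8. The acetyl group stays on C3, the isopropyl group stays on C5, and the hydrogen stays on C8. N6 lies between C5 and O7 in both drawings. Two new bonds close that ring: C5-C3 and O7-C8.

Energies and distances lie outside any drawing, and a sceptic asks for the terms of the calculation in advance. Energies are given in electronic energy at B3LYP-D3(BJ)/def2-SVP in the gas phase and a barrier is counted from the complex of the two partners, unless something else is named. By bond order is meant the Wiberg bond order in the IAO basis, by charge the IAO charge. Along the path the bonds change in one stage.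

C5 and C3 are one pair to watch, O7 and C8 the other. How far apart do they stand near the start of the stretch in which the bonds change? The point at 3% of the stretch of the path in which the bonds change has an electronic energy at B3LYP-D3(BJ)/def2-SVP in the gas phase of 9.3 kcal/mol above the complex of the two partners, with 2.60 Å for C5-C3 (bond order 0.06), 2.44 Å for O7-C8 (0.09).

Where does the transition state lie? 29% of the stretch of the path in which the bonds change lies before the transition state.

How high does it stand? The climb comes out as a 14.3 kcal/mol barrier at B3LYP-D3(BJ)/def2-SVP in the gas phase, in electronic energy, above the complex of the two partners. Beside it, the calculation gives a 16.3 kcal/mol barrier at ωB97M-V/def2-TZVP//B3LYP-D3(BJ)/def2-SVP in the gas phase, in electronic energy, above the complex of the two partners.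

How far have the two forming bonds come there, by bond order? The two forming bonds have made 20% of their change in bond order at the transition state, on average: by that measure (under 40% early, over 60% late) it is early; where it lies on the way, in per cent of the stretch, is another measure.

C5-C3 and O7-C8 are the bonds to read once more. What stands at those two labels beyond the transition state? The point at 73% of the stretch of the path in which the bonds change has an electronic energy at B3LYP-D3(BJ)/def2-SVP in the gas phase of 22.4 kcal/mol below the complex of the two partners, with 1.75 Å for C5-C3 (bond order 0.89), 1.73 Å for O7-C8 (0.82).

At 73% of that stretch the path is not yet at its end: the energy there lies 54.9 kcal/mol above the minimum at the product end of the path. The calculation gives a reaction energy of -77.3 kcal/mol at B3LYP-D3(BJ)/def2-SVP in the gas phase, in electronic energy, between the minima at the two ends of the path.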